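Two bonds have to be made in `C/[CH:3]=[CH:7]/COC/[CH:2]=[C:5](\F)[CH:4]=[CH2:8]>>C[C@@H:3]1[CH2:8][CH:4]=[C:5](F)[C@@H:2]2COC[C@H:7]21`: C8-C3 and C2-C7. Nothing breaks outright. The drawing still asks for changes elsewhere: C3-C7, C8-C4 and C5-C2 each drop to a single bond, and C4-C5 rises to a double bond.

The step drawn here, read from left to right, is an intramolecular Diels-Alder reaction.

Take nothing on trust and read the atoms one by one. In the reactant, C5-C2 and C8-C4 are drawn double and joined through C4-C5, and C3-C7 is the third double bond. C3 carries the methyl group and C5 the fluorine. C7 carries a methylene group, that group is bound to the oxygen, and a second methylene group links the oxygen to C2. C2 and C7 stand at the two ends of that chain, so C2-C7 closes a ring. C8 is a terminal methylene carbon and C3 bears the methyl group, so C8-C3 joins those two ends. As drawn, the product holds a six-membered ring fused to a five-membered ring that contains the oxygen. In the product, C4-C5 is the one double bond left, with the fluorine on C5.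

All of that is bookkeeping, and a drawing carries no distance and no energy. For those, what follows is electronic energy at B3LYP-D3(BJ)/def2-SVP in the gas phase, with each barrier counted from the minimum at the reactant end of the path, wherever nothing else is named. For the bonds, bond orders are Wiberg bond orders in the IAO basis.

How far apart are C8 and C3, and C2 and C7, on the way up? 3% of the way along the stretch of the path in which the bonds change, the electronic energy at B3LYP-D3(BJ)/def2-SVP in the gas phase lies 12.3 kcal/mol above the minimum at the reactant end of the path; C8-C3 measures 2.78 Å (bond order 0.06), C2-C7 measures 2.56 Å (0.07).

Where, then, does the transition state lie along the path? 43% of the stretch of the path in which the bonds change lies before the transition state.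

And by the other yardstick, how much of their change in bond order have C8-C3 and C2-C7 made at that point? The two forming bonds have made 35% of their change in bond order at the transition state, on average: by that measure (under 40% early, over 60% late) it is early; where it lies on the way, in per cent of the stretch, is another measure.

What does the climb to the transition state cost? In the calculation the step faces a barrier that comes to 21.5 kcal/mol above the minimum at the reactant end of the path, in electronic energy at B3LYP-D3(BJ)/def2-SVP in the gas phase. Beside it stands a barrier that comes to 26.4 kcal/mol above the minimum at the reactant end of the path, in electronic energy at ωB97M-V/def2-TZVP//B3LYP-D3(BJ)/def2-SVP in the gas phase. Along the path the bonds change in one stage.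

Now back to C8-C3 and C2-C7: what lengths and bond orders do they reach past the saddle point? 96% of the way along the stretch of the path in which the bonds change, the electronic energy at B3LYP-D3(BJ)/def2-SVP in the gas phase lies 18.0 kcal/mol below the minimum at the reactant end of the path; C8-C3 measures 1.74 Å (bond order 0.92), C2-C7 measures 1.65 Å (0.90).

The path goes on beyond the point at 96% of that stretch: the energy there is still 18.3 kcal/mol above the minimum at the product end of the path. The calculation gives a reaction energy of -36.3 kcal/mol between the minima at the two ends of the path, in electronic energy at B3LYP-D3(BJ)/def2-SVP in the gas phase.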